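For `C1[C@@H]2N1C[C@@H:9]2[OH:4]>>[H][H].C1[C@@H]2N1C[C:9]2=[O:4]`, in which H4-H9 has to be made and C9-H9 and O4-H4 have to be broken, what barrier does the step have in each of two kinds of calculation, and what does that tell of a next step of its class? The class of this step gathers steps that start from one molecule, drawn from two public data sets and recomputed alike, in each of which, as here, a hydrogen-hydrogen bond forms, a carbon-hydrogen bond breaks, a hydrogen-oxygen bond breaks and a carbon-oxygen single bond becomes a double bond. Of a structure only the changing bonds, and which of them have an atom in common, decide on membership; 9 non-hydrogen atoms is the largest member's size. The reactant is a bicyclic secondary alcohol. A three-membered ring of the nitrogen, a methylene carbon and a methine carbon shares its nitrogen-methine edge with a four-membered ring of the nitrogen, another methylene carbon, C9 and that same methine carbon. The nitrogen bears three ring bonds and no hydrogen. C9 carries O4, H9 and two ring carbons, the methylene and the methine. O4 carries C9 and H4. H4 and H9 stand on neighbouring atoms, and both leave the organic molecule: C9-H9 breaks, O4-H4 breaks, and H4-H9 forms as the new bond of dihydrogen, one of the two products. O4-C9 rises to a double bond. The other product is the ketone of the same bicycle, in which C9 is a carbonyl carbon and O4 bears C9 alone. Geometries from B3LYP-D3(BJ)/def2-SVP; on them electronic energies in the gas phase, barriers from the minimum at the reactant end of the path. From B3LYP/def2-SVP to B3LYP-D3(BJ)/def2-SVP this step's barrier goes from 88.3 kcal/mol to 87.8 kcal/mol: by -0.5 kcal/mol. That move has a median of -0.5 kcal/mol in its class (106 steps computed alike) and runs from -1.0 kcal/mol to -0.3 kcal/mol in eight of ten: this step lies inside that span. The class's median move is small, -0.5 kcal/mol, so it is the allowance that counts; what carries over to a next step computed alike is the barrier at B3LYP/def2-SVP plus the class's median, with an allowance of 0.5 kcal/mol, as an estimate of the barrier at B3LYP-D3(BJ)/def2-SVP: the sum lay that near in eight of ten or more of the steps counted. With nothing added this step's barriers at B3LYP/def2-SVP and at B3LYP-D3(BJ)/def2-SVP lie 0.5 kcal/mol apart; the class's median added gives a sum of 87.8 kcal/mol, 0.0 kcal/mol away: within the allowance. The 106 steps counted include this step.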